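Let us start with the two molecules as they are drawn. The first is `[H]/[N:2]=[C:1](/N)[CH3:9]`: C1 carries an amino group, is doubly bonded to N2, which bears one hydrogen, and holds a methyl group whose carbon is C9 and one of whose hydrogens is H9. The second is `CC(C)[CH:7]=[O:5]`, where the carbonyl carbon C7 carries an isopropyl group and one hydrogen and is doubly bonded to O5. The product is `CC(C)[CH:7]([OH:5])[NH:2][C:1](N)=[CH2:9]`.

What has to happen to get there? You can read it off by setting the drawings side by side. C7-N2 forms, and this joins the two molecules. O5-H9 forms, which turns the carbonyl oxygen into a hydroxyl group. C9-H9 breaks, and this leaves C9 as a methylene end. Around these three changes the drawn multiple bonds shift. C7-O5 drops to a single bond. C9-C1 rises to a double bond. C1-N2 drops to a single bond. Count the atoms involved: C7, N2, C1, C9, H9, O5. At the transition state the reacting atoms form a ring of six atoms.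

That leaves you with questions the drawings cannot answer. Where on the path does the transition state lie? How far has each of the three bonds come there? How high is the barrier? Does the hydrogen move in the same stage as the carbon-nitrogen bond, or is there a stop in between?

Two conventions are needed. For what follows, the bond orders are of Wiberg's kind, in the IAO basis. For the energies, the level is B3LYP-D3(BJ)/def2-SVP in the gas phase and the energies are given in electronic energy, unless something else is named; a barrier is counted from the complex of the two partners.

Now walk along the path from the reactant end. As to its overall shape, the path runs in one stage. Where is the top? In the calculation the transition state lies at 56% of the stretch of the path in which the bonds change. Look there at the hydrogen H9, held between C9 and O5, and at the distance between C7 and N2: at 56% of the stretch of the path in which the bonds change the electronic energy at B3LYP-D3(BJ)/def2-SVP in the gas phase is 33.3 kcal/mol above the complex of the two partners, with C7-N2 at 1.76 Å (bond order 0.63), O5-H9 at 1.31 Å (0.37), C9-H9 at 1.33 Å (0.49).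

Which of the changes has come further at this point? For the carbon-nitrogen bond against the new bond to hydrogen, at the transition state, O5-H9 is less advanced than C7-N2. Against the bond that is given up, C7-N2 is further along than C9-H9 at the transition state. And the place of the saddle point on the whole? Here judged by how far the bond changes have come, the transition state is central.

How high is the climb, then? The path's own top corresponds to a barrier in electronic energy above the complex of the two partners at B3LYP-D3(BJ)/def2-SVP in the gas phase that comes to 33.3 kcal/mol. A single-point energy on the same geometries yields a barrier in electronic energy above the complex of the two partners at ωB97M-V/def2-TZVP//B3LYP-D3(BJ)/def2-SVP in the gas phase that comes to 36.3 kcal/mol.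

Now go on to the product end. What you want to look at there is whether the former H9 sits on O5, how distant it is from C9, and what length the link between the two former partners has reached. The computed path shows it: at 98% of the stretch of the path in which the bonds change the electronic energy at B3LYP-D3(BJ)/def2-SVP in the gas phase is 13.2 kcal/mol above the complex of the two partners, with C7-N2 at 1.50 Å (bond order 0.96), O5-H9 at 0.98 Å (0.78), C9-H9 at 1.97 Å (0.07).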